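The ring of atoms in which the bonds change is, at the saddle point of `N#C[C:8]([CH:2]=[CH2:4])=[CH2:5].C[C:3](c1ccccc1)=[S:1]>>C[C@@:3]1(c2ccccc2)[CH2:5][C:8](C#N)=[CH:2][CH2:4][S:1]1`, a ring of six: C5, C8, C2, C4, S1 and C3. The step drawn here, read from left to right, is a hetero-Diels-Alder reaction of a diene with a thiocarbonyl compound.

The structures say what has to happen. The diene `[CH2:4]=[CH:2][C:8](=[CH2:5])C#N` ends in two methylene carbons, C5 and C4. C5 is doubly bonded to C8, which carries the cyano group, and C4 is doubly bonded to C2. The partner `C[C:3](=[S:1])c1ccccc1` has its carbon-sulfur double bond between S1 and C3, and C3 bears a methyl group and a phenyl group. Two bonds form: C5-C3 and C4-S1. C3-S1 drops to a single bond, as do C5-C8 and C2-C4, while C8-C2 rises to a double bond. The product `C[C@@:3]1(c2ccccc2)[CH2:5][C:8](C#N)=[CH:2][CH2:4][S:1]1` is a six-membered ring as drawn, holding the sulfur atom and one carbon-carbon double bond, with the cyano group still on C8.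

The saddle point, exo with phenyl as the reference group, and the minima on both sides were optimised at B3LYP-D3(BJ)/def2-SVP. Every other level in this discussion is a single point on those geometries. How high is the barrier at each of these levels? What reaction energy goes with each? And how far does each barrier stand from the value at the level of the geometries?

The setting, unless another is named: electronic energy, B3LYP-D3(BJ)/def2-SVP, the gas phase, with a barrier measured from the separated molecules. The reference value for this exo saddle point is a barrier of 6.7 kcal/mol at B3LYP-D3(BJ)/def2-SVP in the gas phase, in electronic energy, above the separated molecules. Taking the single points in turn, the calculation yields a barrier of 18.3 kcal/mol at B3LYP/def2-SVP//B3LYP-D3(BJ)/def2-SVP in the gas phase, in electronic energy, above the separated molecules. The second single point on the saddle point gives a barrier of 5.0 kcal/mol at PBE0-D3(BJ)/def2-SVP//B3LYP-D3(BJ)/def2-SVP in the gas phase, in electronic energy, above the separated molecules. The third brings a barrier of 10.2 kcal/mol at M06-2X/6-31G(d)//B3LYP-D3(BJ)/def2-SVP in the gas phase, in electronic energy, above the separated molecules.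

Now the reaction energies, taken in the same order. For the closure of the ring in the drawn product, the optimised minima give a reaction energy of -37.0 kcal/mol at B3LYP-D3(BJ)/def2-SVP in the gas phase, in electronic energy, between the separate, relaxed molecules of the two sides. The first single point on these minima yields a reaction energy of -25.4 kcal/mol at B3LYP/def2-SVP//B3LYP-D3(BJ)/def2-SVP in the gas phase, in electronic energy, between the separate, relaxed molecules of the two sides. The second comes to a reaction energy of -46.7 kcal/mol at PBE0-D3(BJ)/def2-SVP//B3LYP-D3(BJ)/def2-SVP in the gas phase, in electronic energy, between the separate, relaxed molecules of the two sides. The third gives a reaction energy of -41.7 kcal/mol at M06-2X/6-31G(d)//B3LYP-D3(BJ)/def2-SVP in the gas phase, in electronic energy, between the separate, relaxed molecules of the two sides.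

There remains the distance of each barrier from the level of the geometries, again in the same order. At B3LYP-D3(BJ)/def2-SVP, in electronic energy, the D3(BJ) dispersion term lowers the barrier, counted from the separated molecules, by 11.6 kcal/mol. Next, with B3LYP-D3(BJ)/def2-SVP as the reference, PBE0-D3(BJ)/def2-SVP//B3LYP-D3(BJ)/def2-SVP gives a barrier, counted from the separated molecules, that is 1.7 kcal/mol lower, in electronic energy in the gas phase. Finally, with B3LYP-D3(BJ)/def2-SVP as the reference, M06-2X/6-31G(d)//B3LYP-D3(BJ)/def2-SVP gives a barrier, counted from the separated molecules, that is 3.5 kcal/mol higher, in electronic energy in the gas phase.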